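Let us put the step on the board: `C[C:4](=[CH2:5])/[CH:7]=[CH:3]\[CH:8]=[CH:9]/[C:11](C(F)(F)F)=[CH2:6]>>C/[C:4]1=[CH:7]/[CH:3]=[CH:8]\[CH:9]=[C:11](\C(F)(F)F)[CH2:6][CH2:5]1`. We read the groups before anything else. C5 and C6 are the two methylene ends of the chain, each with two hydrogens and no substituent. Right next to them the two ends differ: C4 carries a methyl group, and C11 carries a trifluoromethyl group. Between C4 and C11 run C7, C3, C8 and C9, each with one hydrogen.

Now we compare the two sides of the arrow. C5-C6 forms, and in the drawn product this bond closes an eight-membered ring. C4-C7, C3-C8 and C9-C11 each rise to a double bond. C5-C4, C7-C3, C8-C9 and C11-C6 each drop to a single bond. The methyl and trifluoromethyl groups stay on C4 and C11, now as ring substituents, and C5 and C6 end as adjacent ring methylenes.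

As drawn, from left to right, this step is an 8 pi electrocyclic ring closure of an octatetraene. The barrier is counted from the lowest conformer of the tetraene; the reactant end of the computed path is a coiled form of the chain that lies above that conformer, so a height counted from that end is smaller and is not the barrier of the reaction.

The saddle point and the minima on both sides are optimised at B3LYP-D3(BJ)/def2-SVP, and every other level we discuss is a single point on those geometries. Unless something else is named, barriers are counted from the reactant at its lowest located minimum and given in electronic energy, in the gas phase, at B3LYP-D3(BJ)/def2-SVP. So we have questions to put to this one saddle point. What does going to B3LYP/6-31G(d) do to the barrier? What does B3LYP-D3(BJ)/def2-TZVP do, and what does PBE0-D3(BJ)/def2-TZVP do?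

We take them in that order. In the calculation, set against B3LYP-D3(BJ)/def2-SVP, B3LYP/6-31G(d)//B3LYP-D3(BJ)/def2-SVP raises the barrier, counted from the reactant at its lowest located minimum, by 3.5 kcal/mol; both barriers are in electronic energy in the gas phase. Next, set against B3LYP-D3(BJ)/def2-SVP, B3LYP-D3(BJ)/def2-TZVP//B3LYP-D3(BJ)/def2-SVP moves the barrier, counted from the reactant at its lowest located minimum, by 0.7 kcal/mol: the two values count as about the same; both barriers are in electronic energy in the gas phase. Then, set against B3LYP-D3(BJ)/def2-SVP, PBE0-D3(BJ)/def2-TZVP//B3LYP-D3(BJ)/def2-SVP moves the barrier, counted from the reactant at its lowest located minimum, by 0.4 kcal/mol: the two values count as about the same; both barriers are in electronic energy in the gas phase.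

Now for the heights themselves, in the same order, starting from the level of the geometry. The calculation gives the joining of C5 and C6 a barrier that comes to 4.9 kcal/mol in electronic energy above the reactant at its lowest located minimum at B3LYP-D3(BJ)/def2-SVP in the gas phase. Next comes a barrier that comes to 8.4 kcal/mol in electronic energy above the reactant at its lowest located minimum at B3LYP/6-31G(d)//B3LYP-D3(BJ)/def2-SVP in the gas phase. After that we read a barrier that comes to 5.6 kcal/mol in electronic energy above the reactant at its lowest located minimum at B3LYP-D3(BJ)/def2-TZVP//B3LYP-D3(BJ)/def2-SVP in the gas phase. Finally there is a barrier that comes to 4.5 kcal/mol in electronic energy above the reactant at its lowest located minimum at PBE0-D3(BJ)/def2-TZVP//B3LYP-D3(BJ)/def2-SVP in the gas phase.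

What about the two ends of the step, the open chain and the eight-membered ring? The ring closure comes with a -21.0 kcal/mol reaction energy in electronic energy between the reactant and the product, each at its lowest located minimum at B3LYP-D3(BJ)/def2-SVP in the gas phase. Next comes a -18.0 kcal/mol reaction energy in electronic energy between the reactant and the product, each at its lowest located minimum at B3LYP/6-31G(d)//B3LYP-D3(BJ)/def2-SVP in the gas phase. After that we read a -17.9 kcal/mol reaction energy in electronic energy between the reactant and the product, each at its lowest located minimum at B3LYP-D3(BJ)/def2-TZVP//B3LYP-D3(BJ)/def2-SVP in the gas phase. Finally there is a -24.0 kcal/mol reaction energy in electronic energy between the reactant and the product, each at its lowest located minimum at PBE0-D3(BJ)/def2-TZVP//B3LYP-D3(BJ)/def2-SVP in the gas phase.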